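Take nothing on trust, and begin with what the drawing can vouch for. The ring of `C[c:3]1[n:5][n:7][cH:10][n:8][n:4]1` has six atoms, four of them nitrogen. Of its two carbon atoms, C3 bears a methyl group and C10 a hydrogen. N5 and N4 flank C3, and N7 and N8 flank C10. In `[CH2:6]=[CH:1]C(C)(C)C`, C1 bears a tert-butyl group and C6 is a methylene end. The step as drawn is `C[c:3]1[n:5][n:7][cH:10][n:8][n:4]1.CC(C)(C)[CH:1]=[CH2:6]>>CC(C)(C)[C@H:1]1[C@:3]2(C)[N:5]=[N:7][C@@H:10]([N:8]=[N:4]2)[CH2:6]1`. The step drawn here, read from left to right, is a Diels-Alder reaction of an azine with an alkene. Two new bonds form: C3-C1 and C10-C6. C3 is tied to C1 and C10 to C6, so the methyl group and the tert-butyl group stand on neighbouring carbon atoms in the drawn product. C1-C6 drops to a single bond. C3-N4, C3-N5, N7-C10 and N8-C10 each drop to a single bond, and N5-N7 and N4-N8 each rise to a double bond.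

The forecaster reasoned that the path should run in one stage through a single transition state. The forecaster argued that C10-C6 should form first, since it would join the two least substituted carbon atoms. The forecaster judged that an electron-poor ring and a weakly donating alkene would be a weak match, and it expected the methyl and tert-butyl groups to add to the barrier. It expected an early transition state, with both forming bonds still long.

Now to the calculation. Unless something else is named, an energy here is an electronic energy at B3LYP-D3(BJ)/def2-SVP in the gas phase, and a barrier is counted from the complex of the two partners. By bond order is meant the Wiberg bond order in the IAO basis.

How far apart do C3 and C1 stand on the way up, and C10 and C6? At 23% of the stretch of the path in which the bonds change the electronic energy at B3LYP-D3(BJ)/def2-SVP in the gas phase is 14.1 kcal/mol above the complex of the two partners, with C3-C1 at 2.59 Å (bond order 0.09), C10-C6 at 2.37 Å (0.13). At what point of the stretch is each of C10-C6 and C3-C1 half changed? C10-C6 is half changed at 53% of the stretch of the path in which the bonds change, and C3-C1 is half changed at 64% of that stretch. On the sequence of these two bonds: the blind forecast that C10-C6 would change before C3-C1 along the path has the numbers leaning in its favour: they put C10-C6 ahead, though not by enough on every measure for a firm call.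

Where on that stretch does the transition state lie? The transition state comes at 53% of the stretch of the path in which the bonds change. And how far have the two forming bonds moved there? The blind forecast that the transition state would be early does not hold: the two forming bonds have made 42% of their change in bond order at the transition state, on average: by that measure (under 40% early, over 60% late) it is central; where it lies on the way, in per cent of the stretch, is another measure. Does the path break into stages? The blind forecast that the path would run in one stage holds: along the path the bonds change in one stage.

How high does the transition state stand? The calculation gives a 23.5 kcal/mol barrier in electronic energy above the complex of the two partners at ωB97M-V/def2-TZVP//B3LYP-D3(BJ)/def2-SVP in the gas phase. Beside it stands a 21.4 kcal/mol barrier in electronic energy above the complex of the two partners at B3LYP-D3(BJ)/def2-SVP in the gas phase. The blind forecast of 22.0 kcal/mol for the barrier in electronic energy above the complex of the two partners at B3LYP-D3(BJ)/def2-SVP in the gas phase lies 0.6 kcal/mol over the calculated value and counts as a hit.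

What has become of C3-C1 and C10-C6 beyond the transition state? At 75% of the stretch of the path in which the bonds change the electronic energy at B3LYP-D3(BJ)/def2-SVP in the gas phase is 13.5 kcal/mol above the complex of the two partners, with C3-C1 at 2.10 Å (bond order 0.60), C10-C6 at 1.69 Å (0.81). At 75% of that stretch the path is not yet at its end: the energy there lies 25.0 kcal/mol above the minimum at the product end of the path. The whole step comes to a reaction energy of -11.5 kcal/mol in electronic energy between the minima at the two ends of the path at B3LYP-D3(BJ)/def2-SVP in the gas phase. B3LYP-D3(BJ)/def2-SVP puts this step's reaction energy too high: on the same geometries ωB97M-V/def2-TZVP gives -17.0 kcal/mol.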